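`C[S@@:4](=[O:3])[CH2:8][CH2:6]c1ccccc1F>>C[S:4][OH:3].Fc1ccccc1[CH:6]=[CH2:8]`

`COc1ccccc1[CH2:6][CH2:8][S@@:4](C)=[O:3]>>COc1ccccc1[CH:6]=[CH2:8].C[S:4][OH:3]`

The two reactions drawn here belong to one class: read from left to right, each is a sulfoxide syn elimination.

The 2-fluorophenyl member and the 2-methoxyphenyl member differ at one place: the aryl ring on C6 carries a fluorine atom in the former and a methoxy group in the latter. In each member this substituent stands on the ring carbon next to the ring carbon bonded to C6. The aryl group is therefore attached directly to a reacting atom, while the fluorine atom or the oxygen of the methoxy group lies beyond two ring carbons from C6. Each reactant is a sulfoxide: S4 carries a methyl group, O3 and C8; C8 is a methylene carbon bonded to C6; and C6 carries H6 and the aryl ring. The bond changes are the same in both reactions: H6-O3 forms, H6-C6 breaks and C8-S4 breaks, while C6-C8 rises to a double bond and S4-O3 drops to a single bond. No ring atom and neither substituent takes part in a bond that forms or breaks. One product is the styrene that keeps the substituted ring on C6, with C6 and C8 as its alkene carbons. The other, common to both reactions, is methanesulfenic acid, in which S4 retains its methyl group and O3, and O3 now carries the former H6.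

A barrier means, for both members, the height above the reactant at its lowest located minimum; each structure is the one optimised at B3LYP-D3(BJ)/def2-SVP, whatever the level of its energy; every barrier below is an electronic energy in the gas phase; a gap is called only where it is larger than 1.0 kcal/mol.

At M06-2X/def2-TZVP one finds a barrier of 33.3 kcal/mol for the 2-fluorophenyl member and of 34.7 kcal/mol for the 2-methoxyphenyl member; between the two lies a gap of 1.4 kcal/mol, the 2-fluorophenyl member being the lower.

The 2-fluorophenyl member comes to a barrier of 35.1 kcal/mol at ωB97M-V/def2-TZVP, the 2-methoxyphenyl member to one of 36.6 kcal/mol; the 2-fluorophenyl member's is the lower by 1.5 kcal/mol.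

The barriers move by +1.8 kcal/mol for the 2-fluorophenyl member and by +1.9 kcal/mol for the 2-methoxyphenyl member between M06-2X/def2-TZVP and ωB97M-V/def2-TZVP; the 2-methoxyphenyl member's barrier less the 2-fluorophenyl member's makes a gap of +1.4 kcal/mol before the change and of +1.5 kcal/mol after, a move of 0.1 kcal/mol.

Among 72 counted pairs that 66 reactions of the class form, a single barrier moves by a median of 1.7 kcal/mol, the gap of a pair by a median of 0.1 kcal/mol, signs left aside; eight of ten gaps keep within 0.4 kcal/mol; the order that is called at M06-2X/def2-TZVP, in 55 pairs, stands at ωB97M-V/def2-TZVP in 55, is turned round in none and is too close to call in none; the count holds this pair too.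

Turning to a further pair of the class, take the gap at M06-2X/def2-TZVP as the estimate of the gap at ωB97M-V/def2-TZVP, usually to within 0.4 kcal/mol; a barrier by itself moves by 1.7 kcal/mol in the median, at least twice as far as a gap (0.1 kcal/mol); how true either level is lies outside these numbers.

The gap of this pair moves by 0.1 kcal/mol, which lies within the 0.4 kcal/mol of eight in ten; the 2-fluorophenyl member has the lower barrier at M06-2X/def2-TZVP and at ωB97M-V/def2-TZVP alike: the order holds.

How often such an estimate holds was counted on some computed cases of the class; for further cases it may hold less often.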